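The bonds that change can be read straight off the drawn reaction: `C[C@H]1N[C@H]1[C@@H]1[O:7][CH2:5]1>>C[C@H]1N[C@H]1[C@@H]1[O+:7]=[C-:5]1.[H][H]`. The starting material is a methyl-substituted aziridine joined to an epoxide, two three-membered rings linked by one carbon-carbon bond. The methylene carbon of the epoxide gives up both of its hydrogens as dihydrogen: C5-H5a breaks, C5-H5b breaks and H5a-H5b forms. The aziridine and its methyl group are drawn alike on both sides. For the dihydrogen and the ring fragment left by it, where the path ends, the product molecules lie side by side in one complex.

Bond by bond, the Wiberg order (IAO basis, at B3LYP-D3(BJ)/def2-SVP) at the reactant end of the path, then at the transition state, then at the product end: H5a-H5b 0.00, 0.27, 0.99; C5-H5a 0.95, 0.61, 0.01; C5-H5b 0.94, 0.65, 0.01; C5-O7 0.94, 1.12, 1.48.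

Over the bonds that form or break (H5a-H5b, C5-H5a and C5-H5b), and not over those that only change their order, the synchronicity at the transition state comes to 0.93; at 1 all of them would have gone through the same share of their change in bond order.

Again reactant end, transition state, product end of the path: the named atoms' IAO charges, at B3LYP-D3(BJ)/def2-SVP, in e: O7 -0.41, -0.33, -0.22; C5 -0.07, -0.08, 0.05; H5a 0.14, -0.02, -0.01; H5b 0.14, 0.20, 0.01.

H5a is one of the two hydrogens on the epoxide methylene carbon, drawn next to its twin H5b on the carbon that also carries the ring oxygen, and the largest shift toward negative charge among the named atoms on the way to the transition state is H5a's: 0.16 e. In the product drawing H5a sits in the dihydrogen molecule, bonded to H5b alone.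

Added up over the changing bonds that end at one atom, the Wiberg orders at the reactant end of the path, at the transition state and at the product end come to: H5a (H5a-H5b and C5-H5a): 0.95, 0.88, 1.00, at the transition state neither lowest nor highest by as much as 0.10.

For a synthetic chemist the number that matters is the price of pulling dihydrogen off the epoxide carbon C5, and the calculation finds a barrier in electronic energy above the minimum at the reactant end of the path at ωB97M-V/def2-TZVP//B3LYP-D3(BJ)/def2-SVP in the gas phase that comes to 95.9 kcal/mol.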